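Notes to self: the bonds to make and break, by atom label, starting from `CC(C)(C)[C:7]([C:5](C)=[CH2:1])=[N+:9]=[N-:3]>>CC(C)(C)[C:7]1=[C:5](C)[CH2:1][N:3]=[N:9]1`.

The step drawn here, read from left to right, is a 1,5-electrocyclisation of a vinyldiazo compound to a 3H-pyrazole.

One bond has to be made: C1-N3, between the methylene end of the vinyl group and the terminal nitrogen of the diazo group. No drawn bond breaks outright. C1-C5 drops to a single bond. C5-C7 rises to a double bond. C7-N9 drops to a single bond.

On the left stands one open-chain molecule, `[CH2:1]=[C:5](C)[C:7](=[N+:9]=[N-:3])C(C)(C)C`, its reacting chain running C1, C5, C7, N9, N3. On the right stands one cyclic molecule, `CC1=C(C(C)(C)C)N=NC1`, an isomer of the reactant: every atom on the left is there on the right, ten heavy atoms on each side. Its ring has five members, three carbons and two nitrogens.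

The reactant's formal charges, plus on N9 and minus on N3, are gone in the product, where both nitrogens are neutral. N3 is a terminal atom on the left and a ring atom bonded to C1 on the right. C1 is a terminal methylene carbon on the left and the one saturated ring carbon on the right. At the reacting carbons, C7 carries a tert-butyl group and C5 a methyl group.

Everything here is at B3LYP-D3(BJ)/def2-SVP in the gas phase, the geometries and harmonic frequencies too; throughout this class one molecule becomes another; the two reaction energies told here are taken between the reactant and the product, each at its lowest located minimum, as the product side's energy less the reactant side's; each species counts as an ideal gas at 1 atm, 298.15 K.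

In electronic energy the reaction energy is -13.2 kcal/mol, in free energy -11.8 kcal/mol: this step's correction comes to +1.4 kcal/mol.

The entropy term alone comes to +0.9 kcal/mol: as many molecules leave as entered, and what changes is mostly vibration; the rest of the correction, +0.5 kcal/mol, is zero-point energy and thermal enthalpy.

Leaving the class aside and counting all 14,077 computed steps in which one molecule becomes another, none larger than 26 non-hydrogen atoms, the correction has a median of 0.0 kcal/mol, and four in five lie between -1.7 kcal/mol and +2.8 kcal/mol; without a class to go by, the estimate is the electronic reaction energy itself, give or take 2.8 kcal/mol.

Among 97 counted steps of this class the median correction is +1.8 kcal/mol; +1.0 kcal/mol to +2.4 kcal/mol holds four in five; the step told here stands inside that range.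

On a further step of the class the estimate of the reaction energy in free energy is its electronic reaction energy plus 1.8 kcal/mol, give or take 0.8 kcal/mol (how far that range reaches from its median); the margins told here describe the correction's spread, not the reaction energy's accuracy.

This step by the coarser rule: -13.2 kcal/mol unchanged, against -11.8 kcal/mol from the calculation, a gap of 1.4 kcal/mol, inside that rule's margin of 2.8 kcal/mol.

With the class's median instead, -13.2 kcal/mol plus 1.8 kcal/mol makes -11.4 kcal/mol, 0.4 kcal/mol away from the computed -11.8 kcal/mol, inside the class's margin of 0.8 kcal/mol; on this step the class's rule is the closer of the two.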